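The step as drawn is `C1CC[C:5]2(C1)[O:7][O:8][O:3][CH2:4]2>>[O+:3]([O-:8])=[CH2:4].C1CC[C:5](=[O:7])C1`. As drawn, from left to right, this step is a cycloreversion of a primary ozonide to a carbonyl oxide and a carbonyl compound. C5 carries no hydrogen: its neighbours are O7, C4 and two methylene carbons of a five-membered carbon ring. C5 also belongs to a second five-membered ring, made up of C5, O7, O8, O3 and C4. C4 is a methylene carbon with two hydrogens, bonded to C5 and O3. The three oxygens run in a chain from O7 through O8 to O3, with O8 in the middle. Two bonds break: C4-C5, the one carbon-carbon bond of the oxygen ring, and O8-O7, one of its two oxygen-oxygen links. C4-O3 rises to a double bond, O3 carries the formal plus charge and O8, now terminal, the formal minus charge, which gives the carbonyl oxide `C=[O+][O-]`. O7-C5 rises to a double bond, which gives cyclopentanone, `O=C1CCCC1`. No structure was relaxed in a solvent model: each such model acts on the gas-phase geometries as they are; each barrier stands above the reactant at its lowest located minimum; the barriers told here are electronic energies, all at B3LYP-D3(BJ)/def2-SVP. For this step a barrier of 19.3 kcal/mol in the gas phase stands beside one of 17.4 kcal/mol in a conductor-like polarizable continuum model of toluene: the change of medium shifts the barrier by -1.9 kcal/mol. Across the 32 steps counted in this class, the same change of medium shifts the barrier by -1.6 kcal/mol in the median, and by -1.8 kcal/mol to -1.2 kcal/mol in eight of ten; this step belongs to those counted and lies below that span. Where a further step of this class comes in, the barrier in the conductor-like model of toluene is estimated as the one in the gas phase less 1.6 kcal/mol, plus or minus 0.4 kcal/mol, the span's greatest distance from the median; no error of a continuum model is in that margin, only the spread of the shift. Worked through for this step, 19.3 kcal/mol less 1.6 kcal/mol equals 17.7 kcal/mol; the calculation in the conductor-like model of toluene gives 17.4 kcal/mol; the two lie 0.3 kcal/mol apart, inside the margin; with nothing taken off the gap would be 1.9 kcal/mol; a step past the span's end nearer the median may still be inside the margin, which goes by the longer side.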